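Notes to self, groups straight off the drawing: `C1CC1[N+:4](=[CH2:1])[O-:2].COB(OC)[C:9]#[CH:6]>>COB(OC)[C:9]1=[CH:6][O:2][N:4](C2CC2)[CH2:1]1`. On the left-hand molecule, a nitrone, N4 carries a cyclopropyl ring and a positive formal charge. N4 has a double bond to C1 and a single bond to O2, and O2 bears the negative formal charge. C1 is a methylene end with two hydrogens and no other substituent. The partner is a terminal alkyne: C9 carries a boron atom with two methoxy groups on it, and C6, at the other end of the triple bond, carries one hydrogen. So the boron group sits directly on one reacting alkyne carbon, and the cyclopropyl ring sits next to both reacting atoms of the nitrone, one bond away through N4. In the reaction, two bonds form in the same step: C1-C9 joins the methylene end to the boron-bearing carbon, and O2-C6 joins the oxygen to the hydrogen-bearing carbon. C1-N4 drops to a single bond, and C9-C6 goes from triple to double. New in the product is a five-membered ring with oxygen and nitrogen as neighbours, and the formal charges are gone.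

We have computed 39 reactions of this reaction's class ourselves and counted them into a card (the numbers of one class's reactions, counted together); as drawn, each of them is a 1,3-dipolar cycloaddition of a nitrone to an alkyne; these reactions all pair a nitrone with a terminal alkyne; the card takes, of each reaction, the path that bonds the substituted carbon of the alkyne to the carbon end of the dipole. Measured from the separated molecules, every barrier here is an electronic energy at ωB97M-V/def2-TZVP//B3LYP-D3(BJ)/def2-SVP in the gas phase. The card's barriers: median 11.8 kcal/mol; eight in ten from 9.1 kcal/mol to 13.7 kcal/mol. As an estimate for a member left out, the median of the others has a mean absolute error of 1.8 kcal/mol; for 62% of the members it lies within two kcal/mol. For this reaction, left out of the count, the card says 11.8 kcal/mol. This reaction's calculated barrier is 10.7 kcal/mol. The range of eight in ten of the card's barriers has this one inside it. The estimate stands 1.1 kcal/mol too high, which is smaller than the 1.8 kcal/mol that the card errs by on the mean. At the saddle point, for C1-C9 the card's middle eight tenths run from 2.16 Å to 2.26 Å, the card's estimate is 2.22 Å, the calculated length 2.23 Å; for O2-C6 the card's middle eight tenths run from 1.98 Å to 2.12 Å, the card's estimate is 2.08 Å, the calculated length 1.94 Å.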